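`CC(C)(C)[CH:2]=[C:8]=O.CC(Cl)=[C:7]=[O:1]`

Let us start with what is on the board. C2 carries a hydrogen and a tert-butyl group and is double-bonded to C8, the central carbon of the first ketene. C7 is the central carbon of the second ketene: it has a double bond to O1 and another to a carbon holding a methyl group and a chlorine. The reaction we are looking at is `CC(C)(C)[CH:2]=[C:8]=O.CC(Cl)=[C:7]=[O:1]>>C/C(Cl)=[C:7]1\[C@@H:2](C(C)(C)C)[C:8](=O)[O:1]1`. Reading across, new bonds C2-C7 and C8-O1 form, while C2-C8 and C7-O1 each drop to a single bond. The product holds a ring of four atoms.

The step drawn here, read from left to right, is a [2+2] cycloaddition of two ketenes to a 4-alkylidene beta-lactone (the diketene type).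

Now the forecaster who saw only these structures. The forecaster reasoned that C2 would be the nucleophilic end of its ketene, helped by the tert-butyl group, and that C7 would be an electrophilic site sharpened by the nearby chlorine. It reasoned that the tert-butyl group and the chlorine should raise the barrier above that of unsubstituted ketenes. The forecaster judged that trading two pi bonds for two sigma bonds should be favorable. It expected the new ring and the tert-butyl group beside the alkylidene unit to take back part of that gain.

Before we write any energy on the board, we agree on a convention: barriers are counted from the separated molecules; unless something else is named they are given in electronic energy, in the gas phase, at ωB97M-V/def2-TZVP//B3LYP-D3(BJ)/def2-SVP. The calculation gives a barrier of 19.6 kcal/mol in electronic energy above the separated molecules at ωB97M-V/def2-TZVP//B3LYP-D3(BJ)/def2-SVP in the gas phase. The blind forecast of 22.0 kcal/mol for the barrier in electronic energy above the separated molecules at ωB97M-V/def2-TZVP//B3LYP-D3(BJ)/def2-SVP in the gas phase came out 2.4 kcal/mol too high.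

We now bring in the vibrations, beginning with the zero-point energy. That takes us to a barrier of 20.8 kcal/mol in electronic energy with zero-point energy above the separated molecules at ωB97M-V/def2-TZVP//B3LYP-D3(BJ)/def2-SVP in the gas phase. Next we write down a barrier of 20.4 kcal/mol in enthalpy above the separated molecules at ωB97M-V/def2-TZVP//B3LYP-D3(BJ)/def2-SVP in the gas phase. Then comes free energy. Our next line on the board is a barrier of 33.9 kcal/mol in free energy (harmonic, 1 atm) above the separated molecules at ωB97M-V/def2-TZVP//B3LYP-D3(BJ)/def2-SVP in the gas phase.

What about the low modes? Grimme's treatment gives each vibration an entropy between that of a harmonic oscillator and that of a free rotor, the softer the vibration the closer to the rotor, while zero-point energy and enthalpy stay harmonic. With it we arrive at a barrier of 34.5 kcal/mol in free energy (low modes after Grimme, 1 atm) above the separated molecules at ωB97M-V/def2-TZVP//B3LYP-D3(BJ)/def2-SVP in the gas phase. The last change is the standard state. Here we have a barrier of 32.0 kcal/mol in free energy (harmonic, 1 M) above the separated molecules at ωB97M-V/def2-TZVP//B3LYP-D3(BJ)/def2-SVP in the gas phase. Beside it stands a barrier of 32.6 kcal/mol in free energy (low modes after Grimme, 1 M) above the separated molecules at ωB97M-V/def2-TZVP//B3LYP-D3(BJ)/def2-SVP in the gas phase.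

From where do we count, though? The two partners form a complex, and that minimum is a starting point of its own. The board now carries a barrier of 24.6 kcal/mol in electronic energy above the complex of the two partners at ωB97M-V/def2-TZVP//B3LYP-D3(BJ)/def2-SVP in the gas phase. In the same way we note a barrier of 28.2 kcal/mol in free energy (harmonic, 1 atm) above the complex of the two partners at ωB97M-V/def2-TZVP//B3LYP-D3(BJ)/def2-SVP in the gas phase. Counted from the complex of the two partners the barrier in electronic energy at B3LYP-D3(BJ)/def2-SVP in the gas phase is 7.4 kcal/mol higher than counted from the separated molecules. One caution: in a basis of this size each partner borrows the other's basis functions once the two are close, which lowers the complex and the transition state by a few kcal/mol against the separated molecules (basis-set superposition).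

We come to where the step leads. Our calculation arrives at a reaction energy of -33.3 kcal/mol in electronic energy between the minima at the two ends of the path at ωB97M-V/def2-TZVP//B3LYP-D3(BJ)/def2-SVP in the gas phase. Next to it we set a reaction energy of -30.1 kcal/mol in electronic energy between the minima at the two ends of the path at B3LYP-D3(BJ)/def2-SVP in the gas phase. The last entry is a reaction energy of -38.3 kcal/mol in electronic energy between the separate, relaxed molecules of the two sides at ωB97M-V/def2-TZVP//B3LYP-D3(BJ)/def2-SVP in the gas phase. The blind forecast of -17.0 kcal/mol for the reaction energy in electronic energy between the separate, relaxed molecules of the two sides at ωB97M-V/def2-TZVP//B3LYP-D3(BJ)/def2-SVP in the gas phase came out 21.3 kcal/mol too high.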